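How many ways can `C=C/C=C/Br` add to `O=C1C=CC(=O)C(Cl)=C1`, and how high is the barrier on each?

Let us begin with the drawings. The diene, `Br/[CH:7]=[CH:8]/[CH:11]=[CH2:3]`, has a bromine on C7 at one end and a methylene end at C3, with C8 and C11 between them. Its partner is a six-membered ring with two carbonyl groups and two ring double bonds. Written as `O=C1C=C(Cl)C(=O)[CH:5]=[CH:1]1`, it shows C1-C5, whose two carbons carry hydrogens alone. Written as `O=C1C=CC(=O)[CH:9]=[C:4]1Cl`, it shows the other one, C9-C4, with a chlorine on C4 and a hydrogen on C9. Each of these four carbons stands next to a carbonyl carbon.

Every path forms two new bonds to one ring double bond, and the reacting atoms form a ring of six atoms. C11-C8 rises to a double bond, while C3-C11, C8-C7 and the reacting ring double bond, C1-C5 or C9-C4, drop to single bonds. On the unsubstituted side, path 1 and path 2 form C3-C1 and C7-C5, and path 3 and path 4 form C3-C5 and C7-C1. On the chlorine side, path 5 and path 6 form C3-C4 and C7-C9, and path 7 and path 8 form C3-C9 and C7-C4. Within each pair the names differ: path 1, path 3, path 5 and path 7 are endo, the other four exo.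

Three things stand open. How high is each barrier? Which barriers can be told apart? And how do the eight transition states differ?

To follow the paths we need two conventions. The level is ωB97M-V/def2-TZVP//B3LYP-D3(BJ)/def2-SVP in the gas phase and the energies are given in electronic energy, unless something else is named; a barrier is counted from the separated molecules. Also, charges are IAO charges and bond orders are Wiberg bond orders in the IAO basis, at B3LYP-D3(BJ)/def2-SVP. The transition state is early in all eight paths.

Begin on C1-C5. On average the two forming bonds stand at 36% of their change in bond order at the transition state of path 1, and the calculation gives a barrier on path 1 of 13.5 kcal/mol in electronic energy above the separated molecules at ωB97M-V/def2-TZVP//B3LYP-D3(BJ)/def2-SVP in the gas phase. The exo counterpart forms the same two bonds: on average the two forming bonds stand at 36% of their change in bond order at the transition state of path 2, with a barrier on path 2 of 17.1 kcal/mol in electronic energy above the separated molecules at ωB97M-V/def2-TZVP//B3LYP-D3(BJ)/def2-SVP in the gas phase. With the two new bonds swapped on C1-C5, on average the two forming bonds stand at 36% of their change in bond order at the transition state of path 3, and the endo approach has a barrier on path 3 of 13.8 kcal/mol in electronic energy above the separated molecules at ωB97M-V/def2-TZVP//B3LYP-D3(BJ)/def2-SVP in the gas phase. Its exo counterpart follows: on average the two forming bonds stand at 36% of their change in bond order at the transition state of path 4, with a barrier on path 4 of 17.3 kcal/mol in electronic energy above the separated molecules at ωB97M-V/def2-TZVP//B3LYP-D3(BJ)/def2-SVP in the gas phase.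

Now the chlorine side. On average the two forming bonds stand at 37% of their change in bond order at the transition state of path 5, and the endo approach has a barrier on path 5 of 16.3 kcal/mol in electronic energy above the separated molecules at ωB97M-V/def2-TZVP//B3LYP-D3(BJ)/def2-SVP in the gas phase. Path 6 is its exo counterpart: on average the two forming bonds stand at 37% of their change in bond order at the transition state of path 6, with a barrier on path 6 of 19.4 kcal/mol in electronic energy above the separated molecules at ωB97M-V/def2-TZVP//B3LYP-D3(BJ)/def2-SVP in the gas phase. With C3-C9 and C7-C4 as the new bonds, on average the two forming bonds stand at 34% of their change in bond order at the transition state of path 7, and the computed value is a barrier on path 7 of 14.4 kcal/mol in electronic energy above the separated molecules at ωB97M-V/def2-TZVP//B3LYP-D3(BJ)/def2-SVP in the gas phase. Path 8 is the exo counterpart: on average the two forming bonds stand at 36% of their change in bond order at the transition state of path 8, with a barrier on path 8 of 17.4 kcal/mol in electronic energy above the separated molecules at ωB97M-V/def2-TZVP//B3LYP-D3(BJ)/def2-SVP in the gas phase.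

Where does that leave the eight? The lowest barriers in electronic energy above the separated molecules at ωB97M-V/def2-TZVP//B3LYP-D3(BJ)/def2-SVP in the gas phase in the series are about the same: 13.5 kcal/mol on path 1, 13.8 kcal/mol on path 3 and 14.4 kcal/mol on path 7, and the highest barrier in electronic energy above the separated molecules at ωB97M-V/def2-TZVP//B3LYP-D3(BJ)/def2-SVP in the gas phase in the series is 19.4 kcal/mol, on path 6. Look closely at two of them: the barrier in electronic energy above the separated molecules at ωB97M-V/def2-TZVP//B3LYP-D3(BJ)/def2-SVP in the gas phase of path 1 and that of path 3 lie 0.3 kcal/mol apart, which counts as about the same. Path 1 and path 3 lie too close to name a winner. Now the endo and exo paths on C3-C1 and C7-C5: from path 1 to path 2 the barrier in electronic energy above the separated molecules at ωB97M-V/def2-TZVP//B3LYP-D3(BJ)/def2-SVP in the gas phase goes up by 3.6 kcal/mol, from 13.5 kcal/mol to 17.1 kcal/mol. On C3-C9 and C7-C4, the barrier in electronic energy above the separated molecules at ωB97M-V/def2-TZVP//B3LYP-D3(BJ)/def2-SVP in the gas phase on path 8, 17.4 kcal/mol, is higher than that on path 7, 14.4 kcal/mol.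

Which of the two new bonds has come further in each transition state? C3-C1 is further along than C7-C5 at the transition state of path 1, and the calculation reports a synchronicity of 0.78 at the transition state of path 1. At the transition state of path 7, C3-C9 is further along than C7-C4, with a synchronicity of 0.52 at the transition state of path 7. At the transition state of path 8, C7-C4 is less advanced than C3-C9, with a synchronicity of 0.62 at the transition state of path 8. C3-C4 and C7-C9 are about equally far along at the transition state of path 5, with a synchronicity of 0.99 at the transition state of path 5. C3-C4 and C7-C9 are about equally far along at the transition state of path 6, with a synchronicity of 0.97 at the transition state of path 6. The remaining three show a synchronicity of 0.85 at the transition state of path 3, a synchronicity of 0.88 at the transition state of path 4 and a synchronicity of 0.83 at the transition state of path 2.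

What charges do the two ring carbons carry? Path 7 shows a charge of -0.07 e on C4 at the transition state of path 7 beside a charge of -0.16 e on C9, and path 1 shows a charge of -0.16 e on C1 at the transition state of path 1 beside a charge of -0.18 e on C5.

Now the products. In rising order of the reaction energy in electronic energy between the separate, relaxed molecules of the two sides at ωB97M-V/def2-TZVP//B3LYP-D3(BJ)/def2-SVP in the gas phase: path 4, -46.5 kcal/mol, and path 2, -46.3 kcal/mol, about the same; path 3, -44.7 kcal/mol, and path 1, -44.4 kcal/mol, and path 6, -44.4 kcal/mol, and path 5, -44.1 kcal/mol, and path 8, -44.0 kcal/mol, about the same; path 7, -42.7 kcal/mol.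

Does the reaction energy go along with the barrier here?

Among the eight paths, in nine of the eleven pairs that differ in both, the lower barrier in electronic energy above the separated molecules at ωB97M-V/def2-TZVP//B3LYP-D3(BJ)/def2-SVP in the gas phase goes with the higher reaction energy between the separate, relaxed molecules of the two sides, in the other two with the lower; in nine further pairs the barrier differs though the reaction energy does not.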